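Groups on the reacting atoms, straight from the drawn structures. `O=[C:3]=[CH2:8]` is the parent ketene: C3 is the central carbon, double-bonded to C8 and to an unlabelled oxygen, and C8 is a methylene end with two hydrogens and nothing else on it. `FC(F)(F)C=[C:4]=[O:9]` is a ketene too, with C4 as its central carbon, double-bonded to O9 and to an unlabelled carbon. That unlabelled carbon bears one hydrogen and the trifluoromethyl group, so the substituent stands one atom away from C4, and C4 itself carries no group. Neither C3 nor C4 has a hydrogen on it.

The step as drawn: `O=[C:3]=[CH2:8].FC(F)(F)C=[C:4]=[O:9]>>O=[C:3]1[CH2:8]/[C:4](=C/C(F)(F)F)[O:9]1`. The step drawn here, read from left to right, is a [2+2] cycloaddition of two ketenes to a 4-alkylidene beta-lactone (the diketene type).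

Two bonds form, both between the two molecules. The methylene end C8 attaches to the central carbon C4 in the new bond C8-C4, and the central carbon C3 attaches to the oxygen O9 in the new bond C3-O9. Each ketene gives up one of the two double bonds at its central carbon: C8-C3 drops to a single bond, and C4-O9 drops to a single bond.

New in `O=[C:3]1[CH2:8]/[C:4](=C/C(F)(F)F)[O:9]1` is a four-membered ring of C3, C8, C4 and O9. In that ring C3 bears the carbonyl oxygen outside the ring, C4 bears a double bond outside the ring to the carbon with the hydrogen and the trifluoromethyl group, and C8 is a methylene between the two.

On geometries from B3LYP-D3(BJ)/def2-SVP throughout: electronic energies in the gas phase, with barriers from the separated molecules. Between B3LYP-D3(BJ)/def2-SVP and ωB97M-V/def2-TZVP this step's barrier moves by +0.3 kcal/mol: from 17.9 kcal/mol to 18.2 kcal/mol. That move has a median of +2.4 kcal/mol in its class (266 steps computed alike) and runs from +0.7 kcal/mol to +3.4 kcal/mol in eight of ten: this step lies under the lower end of that span. The barrier at B3LYP-D3(BJ)/def2-SVP with the class's median added came within 1.7 kcal/mol of the barrier at ωB97M-V/def2-TZVP in eight of ten or more of these steps: allow for as much on a next step of the class. For this step the sum is 20.3 kcal/mol and the barrier at ωB97M-V/def2-TZVP 18.2 kcal/mol: 2.1 kcal/mol apart, outside the allowance.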